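Notes on this one, starting from what the forecaster had in front of it: the structures, the list of bonds that change, the level, the medium and the question asked. It had nothing from the calculation, neither an energy nor a distance. The step as drawn:

`CO[C@H:3]1[C:2](=O)[CH:7]=[C:4]1OC(C)(C)C>>CO/[CH:3]=[C:4](/OC(C)(C)C)[CH:7]=[C:2]=O`

As drawn, from left to right, this step is an electrocyclic ring opening of a cyclobutenone to a vinylketene.

The reactant is a four-membered ring with a carbonyl group, a methoxy group and a tert-butoxy group on it. Reading the labels: C2 is the carbonyl carbon, C3 carries the methoxy group and a hydrogen, C4 carries the tert-butoxy group, and C7 carries a hydrogen. C7 and C4 share the ring double bond. C2-C3 joins the carbonyl carbon to the methoxy-bearing carbon, and this is the bond that breaks. C7-C4 drops to a single bond. C4-C3 rises to a double bond. C2-C7 rises to a double bond as well, and the carbonyl oxygen on C2 completes the ketene unit.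

From these structures the forecaster reasoned that the hydrogen and the methoxy group on C3 would rotate in opposite senses as the ring opens. It inferred from the drawn product that the methoxy oxygen would rotate inward. It argued that this should be the less comfortable sense, since the oxygen lone pairs would be pushed toward the developing pi system at the breaking end. The outward sense would be easier, the forecaster thought. The ketene being formed should keep the basic cost of opening the ring in check. The forecaster expected the inward methoxy group to add a penalty on top of that basic cost. The tert-butoxy group on C4 should soften the transition state slightly, and it should leave the sense of rotation alone. The forecaster concluded that these parts would combine into one estimate of the barrier.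

For the saddle point the forecaster pictured C2-C3 stretched well beyond a normal single bond. It pictured the two ends not yet fully separated. It reasoned that bond breaking and the energy released by the opening ring would balance at that point. It concluded that the transition state would be central.

Now to the calculation. The level is PBE0-D3(BJ)/def2-SVP//B3LYP-D3(BJ)/def2-SVP in the gas phase and the energies are given in electronic energy, unless something else is named; a barrier is counted from the reactant at its lowest located minimum. The path runs in one stage. For the step as a whole the calculation has a reaction energy of 8.7 kcal/mol in electronic energy between the separate, relaxed molecules of the two sides at PBE0-D3(BJ)/def2-SVP//B3LYP-D3(BJ)/def2-SVP in the gas phase.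

What does it take to reach the saddle point? First comes a barrier of 34.5 kcal/mol in electronic energy above the reactant at its lowest located minimum at B3LYP-D3(BJ)/def2-SVP in the gas phase. Does a continuum medium move that number? Going from the gas phase to the SMD (solvation model based on density) continuum model of acetonitrile at B3LYP-D3(BJ)/def2-SVP, in electronic energy, moves the barrier, counted from the reactant at its lowest located minimum, by 0.4 kcal/mol, which counts as about the same. Going from the gas phase to the SMD (solvation model based on density) continuum model of toluene at B3LYP-D3(BJ)/def2-SVP, in electronic energy, moves the barrier, counted from the reactant at its lowest located minimum, by 0.6 kcal/mol, which counts as about the same. Then the other methods, each on the same geometries. One entry is a barrier of 31.5 kcal/mol in electronic energy above the reactant at its lowest located minimum at B3LYP-D3(BJ)/def2-TZVP//B3LYP-D3(BJ)/def2-SVP in the gas phase. Next comes a barrier of 36.1 kcal/mol in electronic energy above the reactant at its lowest located minimum at M06-2X/6-311+G(d,p)//B3LYP-D3(BJ)/def2-SVP in the gas phase. Beside it stands a barrier of 37.6 kcal/mol in electronic energy above the reactant at its lowest located minimum at ωB97X-D/6-311+G(d,p)//B3LYP-D3(BJ)/def2-SVP in the gas phase. The figure these notes work with is a barrier of 37.4 kcal/mol in electronic energy above the reactant at its lowest located minimum at PBE0-D3(BJ)/def2-SVP//B3LYP-D3(BJ)/def2-SVP in the gas phase. The blind forecast of 30.0 kcal/mol for the barrier in electronic energy above the reactant at its lowest located minimum at PBE0-D3(BJ)/def2-SVP//B3LYP-D3(BJ)/def2-SVP in the gas phase came out 7.4 kcal/mol too low.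

On to the geometry of the breaking bond. Along the path it goes from a C2-C3 distance of 1.57 Å at the reactant end of the path to a C2-C3 distance of 2.15 Å at the transition state. The forecast of 2.12 Å for C2-C3 came out 0.03 Å too short, which counts as a hit.

What about the electrons? The bond orders are of Wiberg's kind, in the IAO basis and the charges are IAO charges, at B3LYP-D3(BJ)/def2-SVP. The carbonyl carbon goes from a charge of 0.36 e on C2 at the reactant end of the path to a charge of 0.41 e on C2 at the transition state. The methoxy-bearing carbon goes from a charge of 0.04 e on C3 at the reactant end of the path to a charge of -0.07 e on C3 at the transition state.

How far have the bonds come at the saddle point? The breaking bond stands at C2-C3 with a bond order of 0.37. Around it the calculation has C2-C7 with a bond order of 1.38, C4-C3 with a bond order of 1.26 and C7-C4 with a bond order of 1.27. C2-C3 has made 62% of its change in bond order. The blind forecast that the transition state would be central does not hold: this is a late transition state.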